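Look at what sits on the reacting atoms in this reaction: `C[c:1]1[n:2][n:5](-c2cccc(-c3ncco3)c2)[c:8](=O)[o:7]1>>C[C:1]#[N+:2][N-:5]c1cccc(-c2ncco2)c1.O=[C:8]=[O:7]`. The five-membered ring runs C1, N2, N5, C8, O7 and back to C1. C1 carries a methyl group. N2 carries no substituent. N5 carries a phenyl ring, and that phenyl ring bears an oxazole ring in the meta position, joined through the carbon between the oxazole's nitrogen and oxygen. C8 carries a carbonyl oxygen and is bonded to N5 on one side and to the ring oxygen O7 on the other. So you are looking at a carbonyl group built into the ring, flanked by a nitrogen and an oxygen.

What can leave this ring? Read the right-hand side of the drawing. C8, its carbonyl oxygen and O7 come off as carbon dioxide. Which ring bonds hold that unit in place? There are two of them, C1-O7 and N5-C8, and both break. In the carbon dioxide, C8-O7 rises to a double bond.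

And what stays? You are left with an open chain of C1, N2 and N5, with the methyl group at one end and the aryl group at the other. Check the formal charges on that chain as drawn: plus on N2, minus on N5, and the two cancel. C1-N2 is drawn there as a triple bond. Does any bond form between atoms that were apart? None does: one ring opens into two molecules. And the phenyl and oxazole rings? Neither carries a label, and both pass through the step as drawn.

How much energy does this fragmentation take?

Energies are electronic, at B3LYP-D3(BJ)/def2-SVP; the barrier is counted from the minimum at the reactant end of the path; each number in a solvent rests on single points at the gas-phase geometries and is set against the gas phase; 0.5 kcal/mol or less counts as about the same. The calculation finds a barrier of 53.5 kcal/mol in the gas phase. The conductor-like model lowers the barrier by 3.9 kcal/mol in acetonitrile and lowers it by 2.1 kcal/mol in toluene. SMD lowers the barrier by 3.8 kcal/mol in acetonitrile and lowers it by 2.0 kcal/mol in toluene. Which of the two continuum models is used, the conductor-like one or SMD, moves the barrier by no more than 0.5 kcal/mol for either solvent. The charges are IAO charges. The labelled atoms are the ring atoms C1, N2, N5, C8 and O7 as drawn; at them C1-O7 and N5-C8 break, C8-O7 rises to a double bond, and C1-N2 is drawn as a triple bond in the product. Signs aside, the labelled atoms bear about as much charge at the transition state as at the reactant end of the path. Take 100 steps computed alike whose labelled atoms bear about as much charge, signs aside, at the transition state: acetonitrile in the conductor-like model lowers the barrier in 46 of them, leaves it about the same in 36 and raises it in 18; this step is among the 46 with the lower barrier; in SMD acetonitrile lowers this step's barrier.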